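`O=[C:7](C[CH:5]=[O:2])[CH:3](O)[OH:1]`

Two bonds have to be made, C7-C5 and O2-H1, and two have to be broken, C3-C7 and O1-H1. The reactant is `O=[C:7](C[CH:5]=[O:2])[CH:3](O)[OH:1]`. In it the ketone carbon C7 carries on one side the carbon C3, which bears two hydroxy groups, and on the other side a methylene group that leads to the aldehyde carbon C5. The products are `O[CH:3]=[O:1]` and `O=[C:7]1C[CH:5]1[OH:2]`. C3 leaves with both of its oxygen atoms, and C3-O1 rises to a double bond. The hydrogen H1 passes from O1 to the aldehyde oxygen O2, while C5-O2 drops to a single bond. C7 is joined to C5 across the methylene carbon, so the ring that closes in the second product has three members, with the ketone group kept on C7 and the new hydroxy group on C5.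

At the saddle point the reacting atoms form a ring of six atoms: C7, C5, O2, H1, O1 and C3. The saddle point and the minima on both sides were optimised at B3LYP-D3(BJ)/def2-SVP in the gas phase; the other levels considered are single points on those structures.

Two questions are open for this case. How high is the barrier of a step that exchanges four bonds in one passage? How does the number differ among the levels applied to this saddle point?

A convention is needed at this point: barriers are counted from the minimum at the reactant end of the path; unless something else is named they are given in electronic energy, in the gas phase, at B3LYP-D3(BJ)/def2-SVP.

For the barrier, keeping the structures of the saddle point and of the minima on both sides as B3LYP-D3(BJ)/def2-SVP gave them, the barrier in electronic energy above the minimum at the reactant end of the path in the gas phase is 63.7 kcal/mol at B3LYP-D3(BJ)/def2-SVP, 63.6 kcal/mol at B3LYP/def2-SVP and 67.8 kcal/mol at M06-2X/def2-TZVP.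

The reaction energies deserve a paragraph of their own. The geometry's own level yields a 20.7 kcal/mol reaction energy in electronic energy between the minima at the two ends of the path at B3LYP-D3(BJ)/def2-SVP in the gas phase. The second level yields a 19.1 kcal/mol reaction energy in electronic energy between the minima at the two ends of the path at B3LYP/def2-SVP//B3LYP-D3(BJ)/def2-SVP in the gas phase. The third level yields a 23.3 kcal/mol reaction energy in electronic energy between the minima at the two ends of the path at M06-2X/def2-TZVP//B3LYP-D3(BJ)/def2-SVP in the gas phase.

What remains is the shift of each single-point barrier against that of the geometry's own level. For the variant lacking the dispersion term, set against B3LYP-D3(BJ)/def2-SVP, B3LYP/def2-SVP//B3LYP-D3(BJ)/def2-SVP moves the barrier, counted from the minimum at the reactant end of the path, by 0.1 kcal/mol, which counts as about the same, both in electronic energy in the gas phase. For the remaining level, set against B3LYP-D3(BJ)/def2-SVP, M06-2X/def2-TZVP//B3LYP-D3(BJ)/def2-SVP raises the barrier, counted from the minimum at the reactant end of the path, by 4.1 kcal/mol, both in electronic energy in the gas phase.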